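`CCO[C@H:3]([CH2:2][CH:4]=[CH2:1])[CH:5]=[CH2:9]`

Six carbon atoms carry every change in this step: C1, C4, C2, C3, C5 and C9. In the reactant `CCO[C@H:3]([CH2:2][CH:4]=[CH2:1])[CH:5]=[CH2:9]` they stand as an open chain. C3 bears the ethoxy group and is joined to the methylene C2 on one side and to the vinyl carbon C5 on the other; C1 and C9 are the two terminal methylene ends.

What has to happen to reach `CCO/[CH:3]=[CH:5]\[CH2:9][CH2:1][CH:4]=[CH2:2]`? C1-C9 forms and C2-C3 breaks. C4-C2 rises to a double bond, and so does C3-C5. C1-C4 drops to a single bond, as does C5-C9. The oxygen stays on C3, which now belongs to a double bond.

What shape does the saddle point take? At the saddle point the reacting atoms form a ring of six atoms, and the optimised structure is a chair. Saddle point and both minima were optimised at B3LYP-D3(BJ)/def2-SVP in the gas phase; each further level named below is a single point on those structures.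

How high is the barrier, and what does the step give back? The convention comes before any energy: unless something else is named, an energy here is an electronic energy at B3LYP-D3(BJ)/def2-SVP in the gas phase, and a barrier is counted from the reactant at its lowest located minimum. For the climb to the chair the calculation finds a barrier of 32.1 kcal/mol in electronic energy above the reactant at its lowest located minimum at B3LYP-D3(BJ)/def2-SVP in the gas phase. Between the two open chains lies a -3.3 kcal/mol reaction energy in electronic energy between the separate, relaxed molecules of the two sides at B3LYP-D3(BJ)/def2-SVP in the gas phase.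

What comes of a change of basis set alone? With the Pople basis the saddle point stands at a barrier of 32.5 kcal/mol in electronic energy above the reactant at its lowest located minimum at B3LYP-D3(BJ)/6-31G(d)//B3LYP-D3(BJ)/def2-SVP in the gas phase; in electronic energy in the gas phase, the change from B3LYP-D3(BJ)/def2-SVP to B3LYP-D3(BJ)/6-31G(d)//B3LYP-D3(BJ)/def2-SVP moves the barrier, counted from the reactant at its lowest located minimum, by 0.4 kcal/mol, which counts as about the same. The reaction energy there is a -2.3 kcal/mol reaction energy in electronic energy between the separate, relaxed molecules of the two sides at B3LYP-D3(BJ)/6-31G(d)//B3LYP-D3(BJ)/def2-SVP in the gas phase.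

And the triple-zeta basis? It yields a barrier of 32.8 kcal/mol in electronic energy above the reactant at its lowest located minimum at B3LYP-D3(BJ)/def2-TZVP//B3LYP-D3(BJ)/def2-SVP in the gas phase, beside a -2.2 kcal/mol reaction energy in electronic energy between the separate, relaxed molecules of the two sides at B3LYP-D3(BJ)/def2-TZVP//B3LYP-D3(BJ)/def2-SVP in the gas phase. As computed, in electronic energy in the gas phase, the change from B3LYP-D3(BJ)/def2-SVP to B3LYP-D3(BJ)/def2-TZVP//B3LYP-D3(BJ)/def2-SVP moves the barrier, counted from the reactant at its lowest located minimum, by 0.7 kcal/mol, which counts as about the same.

What does the next level, with the geometry's own basis set, give? The single points return a barrier of 38.7 kcal/mol in electronic energy above the reactant at its lowest located minimum at ωB97X-D/def2-SVP//B3LYP-D3(BJ)/def2-SVP in the gas phase, with a -3.3 kcal/mol reaction energy in electronic energy between the separate, relaxed molecules of the two sides at ωB97X-D/def2-SVP//B3LYP-D3(BJ)/def2-SVP in the gas phase. Here in electronic energy in the gas phase, the change from B3LYP-D3(BJ)/def2-SVP to ωB97X-D/def2-SVP//B3LYP-D3(BJ)/def2-SVP raises the barrier, counted from the reactant at its lowest located minimum, by 6.6 kcal/mol.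

One level remains. Its single points put the chair at a barrier of 37.0 kcal/mol in electronic energy above the reactant at its lowest located minimum at M06-2X/def2-TZVP//B3LYP-D3(BJ)/def2-SVP in the gas phase, and the two sides are separated by a -1.7 kcal/mol reaction energy in electronic energy between the separate, relaxed molecules of the two sides at M06-2X/def2-TZVP//B3LYP-D3(BJ)/def2-SVP in the gas phase. Against the geometry's own level, in electronic energy in the gas phase, the change from B3LYP-D3(BJ)/def2-SVP to M06-2X/def2-TZVP//B3LYP-D3(BJ)/def2-SVP raises the barrier, counted from the reactant at its lowest located minimum, by 4.9 kcal/mol.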